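How high is the barrier in `C[C:9](C)=[O+:4][CH2:6][C@@H:8](C(F)(F)F)[CH:5]=[CH2:1]>>C[C:9](C)([CH2:1]/[CH:5]=[CH:8]/C(F)(F)F)[O+:4]=[CH2:6]`, and what does its transition state look like?

On seeing these structures the forecaster thought that C1, C5 and C8 on one side and C9, O4 and C6 on the other would make up a six-atom array. Before we follow that thought, let us read the drawing slowly, atom by atom.

On the left, the positive charge is drawn on O4, which is double-bonded to C9, and C9 carries two methyl groups. O4 is also joined to the methylene carbon C6, and C6 is joined to C8. C8 bears the trifluoromethyl group and is joined to C5, and C5 is double-bonded to the terminal carbon C1. On the right, O4 is double-bonded to C6, now a bare methylene end, and C9 is bonded to C1. The trifluoromethyl group stands on a trans double bond between C5 and C8. So C9-C1 forms and C6-C8 breaks. Around the ring of atoms, C9-O4 drops to a single bond, O4-C6 rises to a double bond, C5-C1 drops to a single bond and C8-C5 rises to a double bond.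

The step drawn here, read from left to right, is a gas-phase 2-oxonia-Cope rearrangement of an isolated homoallyl oxocarbenium ion.

Now you can follow the forecaster's argument. It judged that the step should be uphill. It reasoned that the two methyl groups on C9 would stabilise the positive charge well in the reactant, and that the bare methylene C6 would stabilise it much less in the product. It thought that the new alkene would not make up for this loss.

For the barrier, the forecaster reasoned that the charge would spread across the six-atom array. It expected that spreading to ease the climb, and it expected the shift of charge toward the unsubstituted end to add to it.

For the bonds, the forecaster argued that the trifluoromethyl group on C8 would destabilise a developing cation at C5 if C9-C1 formed well ahead, and it thought that the group would not help a path in which C6-C8 broke ahead either. Both partial bonds were therefore expected to have similar lengths, with C6-C8 slightly the longer. The forecaster concluded that the transition state would be central.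

Let us take the energies next. Energies are given in free energy (harmonic, 1 M) at ωB97M-V/def2-TZVP//B3LYP-D3(BJ)/def2-SVP in the gas phase, unless something else is named, and a barrier is counted from the minimum at the reactant end of the path. The step as a whole has a reaction energy in free energy (harmonic, 1 M) between the minima at the two ends of the path at ωB97M-V/def2-TZVP//B3LYP-D3(BJ)/def2-SVP in the gas phase that comes to 17.0 kcal/mol. To get across, the system must pass a barrier of 18.9 kcal/mol in free energy (harmonic, 1 M) above the minimum at the reactant end of the path at ωB97M-V/def2-TZVP//B3LYP-D3(BJ)/def2-SVP in the gas phase. The blind forecast of 17.0 kcal/mol for the barrier in free energy (harmonic, 1 M) above the minimum at the reactant end of the path at ωB97M-V/def2-TZVP//B3LYP-D3(BJ)/def2-SVP in the gas phase lies 1.9 kcal/mol under the calculated value and counts as a hit.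

Now the geometry. The reacting atoms form a ring of six atoms at the transition state, in the chair shape. The optimised reactant has C6-C8 measuring 1.54 Å at the reactant end of the path, and the optimised saddle point has C6-C8 measuring 1.97 Å at the transition state. The forecast of 2.25 Å for C6-C8 is 0.28 Å longer than the calculated value.

The new bond ends with C9-C1 measuring 1.57 Å at the product end of the path, and the saddle point has C9-C1 measuring 1.62 Å at the transition state. The forecast of 2.15 Å for C9-C1 is 0.53 Å longer than the calculated value.

That leaves your second question, and for it we need bond orders and charges. Charges are IAO charges and bond orders are Wiberg bond orders in the IAO basis, at B3LYP-D3(BJ)/def2-SVP. The calculation has a C9-C1 bond order of 0.85 at the transition state and a C6-C8 bond order of 0.48. Of the bonds drawn double on the right, the saddle point has an O4-C6 bond order of 1.26 and a C8-C5 bond order of 1.45. Of those drawn double on the left, it has a C9-O4 bond order of 0.90 and a C5-C1 bond order of 1.14. For the charges, the calculation has 0.45 e on C9 at the reactant end of the path against 0.26 e on C9 at the transition state, and then -0.05 e on C6 at the reactant end of the path against 0.05 e on C6 at the transition state.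

C9-C1 has covered 91% of the way to its product bond order, and C6-C8 has covered 63% of the way to its product bond order. The two forming and breaking bonds have made 77% of their change in bond order on average, and the structure has a synchronicity of 0.82 at the transition state. The blind forecast that the transition state would be central does not hold: the transition state is late.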